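Look at what sits on the reacting atoms in `C[C:2]1(C)[C:8](c2ccccc2Cl)=[CH:9][CH2:6][S:7]1(=O)=O>>C[C:2](C)=[C:8](c1ccccc1Cl)[CH:9]=[CH2:6].O=[S:7]=O`. C2 carries two methyl groups and is bonded to S7 and to C8. C8 carries a phenyl ring with a chlorine on the carbon next to the point of attachment, and a double bond joins C8 to C9. C6 is a methylene group between C9 and S7, and S7 carries two oxygens. The ring as drawn has five members: four carbons and one sulfur.

To get from left to right, C2-S7 and C6-S7 break. C2-C8 rises to a double bond, C9-C6 rises to a double bond, and C8-C9 drops to a single bond. As drawn, from left to right, this step is a cheletropic loss of sulfur dioxide from a 3-sulfolene to a diene.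

The saddle point and the minima on both sides were optimised at B3LYP-D3(BJ)/def2-SVP. The energies at PBE0-D3(BJ)/def2-TZVP and ωB97M-V/def2-TZVP are single points on those same structures. As someone who makes molecules, I want to know two things. How high is the barrier to losing sulfur dioxide, and how much does that number differ from level to level?

For what comes, energies are given in electronic energy at B3LYP-D3(BJ)/def2-SVP in the gas phase and a barrier is counted from the reactant at its lowest located minimum, unless something else is named. The geometry's own level gives a barrier that comes to 19.5 kcal/mol above the reactant at its lowest located minimum, in electronic energy at B3LYP-D3(BJ)/def2-SVP in the gas phase. The first single point gives a barrier that comes to 32.1 kcal/mol above the reactant at its lowest located minimum, in electronic energy at PBE0-D3(BJ)/def2-TZVP//B3LYP-D3(BJ)/def2-SVP in the gas phase. The second single point returns a barrier that comes to 34.0 kcal/mol above the reactant at its lowest located minimum, in electronic energy at ωB97M-V/def2-TZVP//B3LYP-D3(BJ)/def2-SVP in the gas phase.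

Now the two ends of the step, with the diene and sulfur dioxide on one side and the ring on the other. How far apart do they lie? The geometry's own level has a reaction energy of 11.0 kcal/mol between the separate, relaxed molecules of the two sides, in electronic energy at B3LYP-D3(BJ)/def2-SVP in the gas phase. The first single point gives a reaction energy of 24.2 kcal/mol between the separate, relaxed molecules of the two sides, in electronic energy at PBE0-D3(BJ)/def2-TZVP//B3LYP-D3(BJ)/def2-SVP in the gas phase. The second single point returns a reaction energy of 18.4 kcal/mol between the separate, relaxed molecules of the two sides, in electronic energy at ωB97M-V/def2-TZVP//B3LYP-D3(BJ)/def2-SVP in the gas phase.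

Back to the barrier, then. How far does each single point stand from the geometry's own level? With B3LYP-D3(BJ)/def2-SVP as the reference, PBE0-D3(BJ)/def2-TZVP//B3LYP-D3(BJ)/def2-SVP gives a barrier, counted from the reactant at its lowest located minimum, that is 12.6 kcal/mol higher, in electronic energy in the gas phase. With B3LYP-D3(BJ)/def2-SVP as the reference, ωB97M-V/def2-TZVP//B3LYP-D3(BJ)/def2-SVP gives a barrier, counted from the reactant at its lowest located minimum, that is 14.5 kcal/mol higher, in electronic energy in the gas phase.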